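The problem as set: `O=[C:4]1C(O)C=[N:2]1.N[C:6]#[N:8]>>N[C:6]1=[N:8][C:4](=O)C(O)C=[N:2]1`. How high is the barrier, and how long are C6-N2, C4-N8 and C4-N2 at the transition state?

The RGD1 data set reports no path followed from this saddle point at a DFT level; it assigned the saddle point to this reaction with a trained classifier. The saddle point and the energies are the set's: electronic energies at B3LYP-D3/TZVP in the gas phase, each side as the set optimised it, each molecule on its own. Ours, at B3LYP-D3(BJ)/def2-SVP on the set's geometries, are the bond orders (Wiberg, IAO basis) and the IAO charges.

What has to be known to begin with is which bonds change. The reactant `O=[C:4]1[N:2]=CC1O` is a ring of four atoms in which the carbonyl carbon C4 is bonded to N2. The partner `[N:8]#[C:6]N` carries an amino group on C6, which is triply bonded to N8. In the product `N[C:6]1=[N:8][C:4](=O)C(O)C=[N:2]1` the ring has six atoms. C6-N2 forms. C4-N8 forms. C4-N2 breaks. At the saddle point the reacting atoms C4, N2, C6 and N8 make a ring of four.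

What would one say from the structures alone? The forecaster reasoned that N8 should attack the acyl carbon C4, and that N2 should attack C6. It reasoned that N2 would be the better nucleophile of the two, so it expected the contact at C6 to be somewhat tighter than the one at C4. The forecaster thought that breaking the ring amide bond and giving up triple-bond character would be costly, and that relief in the ring would help the saddle point only in part.

How long are the three bonds at the saddle point? The calculation gives 1.59 Å for C6-N2 and 1.88 Å for C4-N8 and 1.70 Å for C4-N2 at the transition state. On the bond to C6: the forecast of 1.95 Å for C6-N2 was 0.36 Å too long. On the bond to C4: the forecast of 2.05 Å for C4-N8 was 0.17 Å too long. How do the two new bonds compare in bond order? In the calculation, the bond order of C6-N2 at the transition state, 0.71, is larger than that of C4-N8, 0.45. What of the bond that breaks? Here C6-N2 is further along than C4-N2 at the transition state.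

How high is the climb? The calculation gives a 43.0 kcal/mol barrier above the separate reactants. On that height: the blind forecast of 37.0 kcal/mol for the barrier was 6.0 kcal/mol too low. What does the product side look like? The calculation gives a -55.5 kcal/mol reaction energy. For the way back it gives a 98.5 kcal/mol reverse barrier above the product.

Answer: a barrier of 43.0 kcal/mol above the separate reactants at B3LYP-D3/TZVP; C6-N2 at 1.59 Å and C4-N8 at 1.88 Å and C4-N2 at 1.70 Å at the transition state.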